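`Cl[C:1]([CH:6]=[CH2:9])=[CH2:2].N#C[C:4]#[CH:8]>>N#C[C:4]1=[CH:8][CH2:9][CH:6]=[C:1](Cl)[CH2:2]1`

`C[C:1]([CH:6]=[CH2:9])=[CH2:2].N#C[C:4]#[CH:8]>>C[C:1]1=[CH:6][CH2:9][CH:8]=[C:4](C#N)[CH2:2]1`

Read from left to right, both reactions drawn here are of one class: each is a Diels-Alder reaction with an alkyne as the dienophile.

Both the chloro member and the methyl member use the same alkyne, `[CH:8]#[C:4]C#N`, which has a cyano group on C4 and a hydrogen on C8. Each diene has the same four-carbon chain, running C9, C6, C1, C2, with methylene ends at C9 and C2. No bond breaks. Two new bonds close the ring: C9-C8 and C2-C4. In the diene, C1-C2 and C9-C6 each drop to a single bond, and C6-C1 rises to a double bond. In the alkyne, C8-C4 goes from triple to double. The one change is the group on C1: a chlorine atom in the chloro member, a methyl group in the methyl member. C1 forms no new bond to the alkyne, but it stands directly next to C2, which does. Each product is a six-membered ring with the cyano group on C4 and the varied group on C1, those two carbons linked through C2, and double bonds at C8-C4 and C6-C1.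

Both levels use one set of geometries, optimised at B3LYP-D3(BJ)/def2-SVP; a gap is called only where it is larger than 1.0 kcal/mol; a barrier means, for both members, the height above the separated molecules; electronic energy and the gas phase apply to every barrier here.

At B3LYP/def2-SVP the barrier is 21.7 kcal/mol for the chloro member and 20.6 kcal/mol for the methyl member, a gap of 1.1 kcal/mol with the methyl member as the lower.

At B3LYP-D3(BJ)/def2-SVP, the chloro member has a barrier of 14.8 kcal/mol and the methyl member one of 13.8 kcal/mol; at 1.0 kcal/mol apart the two are too close to call.

The barriers move by -6.9 kcal/mol for the chloro member and by -6.8 kcal/mol for the methyl member between B3LYP/def2-SVP and B3LYP-D3(BJ)/def2-SVP; the methyl member's barrier less the chloro member's makes a gap of -1.1 kcal/mol before the change and of -1.0 kcal/mol after, a move of 0.1 kcal/mol.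

Taking the counted pairs of the class together, 215 pairs of 239 reactions, a single barrier moves by a median of 8.9 kcal/mol, the gap of a pair by a median of 0.4 kcal/mol, signs left aside; eight of ten gaps stay within 1.2 kcal/mol; taken over the 133 pairs whose gap is called at B3LYP/def2-SVP: the same order at B3LYP-D3(BJ)/def2-SVP in 114, the other order in none, too close to call in 19; this pair is one of those counted.

If a further pair of this class is in question, the gap at B3LYP-D3(BJ)/def2-SVP is estimated as the gap at B3LYP/def2-SVP, plus or minus 1.2 kcal/mol in eight cases of ten; the barriers themselves move at least twice as far: 8.9 kcal/mol in the median against 0.4 kcal/mol; how true either level is lies outside these numbers.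

Here the gap moves by 0.1 kcal/mol, which is within the allowance of 1.2 kcal/mol; the methyl member has the lower barrier at B3LYP/def2-SVP; at B3LYP-D3(BJ)/def2-SVP the two are too close to call.

How often such an estimate holds was counted on some computed cases of the class; for further cases it may hold less often.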